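A: Seeing `c1cc([C:3](/[CH:1]=[CH:8]/COC[CH:4]=[CH2:6])=[CH2:7])ccn1>>c1cc([C:3]2=[CH:1][C@H:8]3COC[C@H:4]3[CH2:6][CH2:7]2)ccn1`, the forecaster thought at once of the chain C7, C3, C1, C8 as one partner and the vinyl end with C4 and C6 as the other. As drawn, from left to right, this step is an intramolecular Diels-Alder reaction.

B: What do the drawn structures give us to work with?

A: The pyridyl group stands on C3. C8 and C4 are linked through a methylene, the ether oxygen and a second methylene. The new bond C8-C4 closes a five-membered ring with that tether, and the new bond C7-C6 completes a six-membered ring. As drawn, C1-C3 rises to a double bond, while C8-C1, C3-C7 and C4-C6 each drop to a single bond.

B: How high did the forecaster think the climb would be?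

A: It reasoned that neither partner was activated. The forecaster judged that the pyridyl group would help only mildly. It expected the barrier to be set by the cost of distorting the two partners into the six-center geometry. The tether should help by holding the ends close, and its bending into the forming five-membered ring should cost something. The forecaster concluded that the barrier would lie near the middle of the range for unactivated partners.

B: And the two forming bonds?

A: The forecaster reasoned that the short tether would force C8-C4 closer and make it the shorter partial bond. It expected C7-C6 to be the longer of the two. Both distances were expected to lie beyond van der Waals contact and short of full bonds, and the forecaster concluded that the transition state would be central.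

B: Now the calculation. What form does the path take?

A: The path runs in one stage, and the saddle point has a single imaginary frequency of 461i cm-1.

B: How high is that saddle point?

A: As for the convention, the level is ωB97M-V/def2-TZVP//B3LYP-D3(BJ)/def2-SVP in the gas phase and the energies are given in electronic energy, unless something else is named; a barrier is counted from the reactant at its lowest located minimum. The calculation gives a barrier in electronic energy above the reactant at its lowest located minimum at ωB97M-V/def2-TZVP//B3LYP-D3(BJ)/def2-SVP in the gas phase that comes to 23.5 kcal/mol. The blind forecast of 24.0 kcal/mol for the barrier in electronic energy above the reactant at its lowest located minimum at ωB97M-V/def2-TZVP//B3LYP-D3(BJ)/def2-SVP in the gas phase came out 0.5 kcal/mol too high, which counts as a hit.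

B: And the step as a whole?

A: Computed across it comes a -41.9 kcal/mol reaction energy in electronic energy between the separate, relaxed molecules of the two sides at ωB97M-V/def2-TZVP//B3LYP-D3(BJ)/def2-SVP in the gas phase.

B: Which distances does the saddle point have?

A: The optimised structure has C8-C4 at 2.35 Å at the transition state. The forecast of 2.18 Å for C8-C4 came out 0.17 Å too short. The outer ring closure stands with C7-C6 at 2.19 Å. The forecast of 2.38 Å for C7-C6 came out 0.19 Å too long. For scale, the path ends with C8-C4 at 1.54 Å at the product end of the path and C7-C6 at 1.53 Å. One convention for what comes next: by bond order is meant the Wiberg bond order in the IAO basis, by charge the IAO charge, at B3LYP-D3(BJ)/def2-SVP.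

B: What happens on the four carbons at the ends of the new bonds?

A: C8 carries a charge of -0.13 e on C8 at the reactant end of the path, beside a charge of -0.14 e on C8 at the transition state. C4 carries a charge of -0.13 e on C4 at the reactant end of the path, beside a charge of -0.14 e on C4 at the transition state. C7 carries a charge of -0.28 e on C7 at the reactant end of the path, beside a charge of -0.24 e on C7 at the transition state. C6 carries a charge of -0.29 e on C6 at the reactant end of the path, beside a charge of -0.27 e on C6 at the transition state.

B: What does the motion across the saddle look like?

A: C8-C4 makes up 37% of the stretching of the two forming bonds in the imaginary mode, and C7-C6 makes up 63% of the stretching of the two forming bonds in the imaginary mode.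

B: How far have the bonds come?

A: The new bonds show a bond order of 0.27 for C8-C4 at the transition state and a bond order of 0.39 for C7-C6. The old double bonds show a bond order of 1.55 for C8-C1, a bond order of 1.44 for C3-C7 and a bond order of 1.54 for C4-C6. The central link of the chain shows a bond order of 1.31 for C1-C3. C8-C4 has made 28% of its change in bond order, and C7-C6 has made 39% of its change in bond order. The two forming bonds have made 33% of their change in bond order on average, with a synchronicity of 0.84 at the transition state. The blind forecast that the transition state would be central does not hold: the saddle point is early.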